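`Clc1ccc(/[CH:9]=[S+:1]/[O-:7])cc1.FC(F)(F)[C:2]#[CH:5]`

Bonds to make here: C9-C2 and O7-C5, with no bond drawn as breaking outright: `Clc1ccc(/[CH:9]=[S+:1]/[O-:7])cc1.FC(F)(F)[C:2]#[CH:5]>>FC(F)(F)[C:2]1=[CH:5][O:7][S:1][C@@H:9]1c1ccc(Cl)cc1`. The step drawn here, read from left to right, is a 1,3-dipolar cycloaddition of a sulfine (a thiocarbonyl oxide) to an alkyne. Note to self: read the drawing slowly. On the left, C9 carries one hydrogen and the para-chlorophenyl ring and is double-bonded to S1. S1 carries the formal plus charge, and O7, single-bonded to S1, carries the formal minus charge. On the alkyne, C2 carries the trifluoromethyl group and C5 carries the hydrogen. The drawing therefore joins the carbon end of the sulfine to the carbon with the trifluoromethyl group, and the oxygen end to the carbon with the hydrogen. Walking round the product: C9, C2, C5, O7, S1 and back to C9, a ring of five atoms with no formal charges left. C9-S1 drops to a single bond. C2-C5 is drawn triple on the left and double in the ring. C9 is a stereocentre in the product as drawn. At the transition state the reacting atoms form a ring of five atoms.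

Which number do I mean when I write "the barrier"? How high is that saddle point? How far does its height move when other levels are applied to the same geometries? And how far when a continuum solvent replaces the gas phase?

Reference point for everything below: what follows is electronic energy at ωB97M-V/def2-TZVP on geometries from B3LYP-D3(BJ)/def2-SVP in the gas phase wherever nothing else is named, with each barrier counted from the separated molecules. The step has a barrier in electronic energy above the separated molecules at ωB97M-V/def2-TZVP//B3LYP-D3(BJ)/def2-SVP in the gas phase that comes to 14.4 kcal/mol.

Now the same structures at other levels. With the saddle point and the minima on both sides kept as optimised at B3LYP-D3(BJ)/def2-SVP, the barrier in electronic energy above the separated molecules in the gas phase comes to 4.4 kcal/mol at B3LYP-D3(BJ)/def2-SVP, 13.0 kcal/mol at B3LYP/6-31G(d), 7.9 kcal/mol at M06-2X/6-31G(d), 8.8 kcal/mol at ωB97X-D/def2-SVP and 14.4 kcal/mol at ωB97M-V/def2-TZVP. Next, the same comparison as shifts, each against the level of the geometry. In electronic energy in the gas phase, the change from B3LYP-D3(BJ)/def2-SVP to B3LYP/6-31G(d)//B3LYP-D3(BJ)/def2-SVP raises the barrier, counted from the separated molecules, by 8.6 kcal/mol. Then, in electronic energy in the gas phase, the change from B3LYP-D3(BJ)/def2-SVP to M06-2X/6-31G(d)//B3LYP-D3(BJ)/def2-SVP raises the barrier, counted from the separated molecules, by 3.5 kcal/mol. And in electronic energy in the gas phase, the change from B3LYP-D3(BJ)/def2-SVP to ωB97X-D/def2-SVP//B3LYP-D3(BJ)/def2-SVP raises the barrier, counted from the separated molecules, by 4.4 kcal/mol.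

Last come the continuum solvents, two models for each of two solvents. Acetonitrile comes up here: going from the gas phase to a conductor-like polarizable continuum model of acetonitrile at B3LYP-D3(BJ)/def2-SVP, in electronic energy, raises the barrier, counted from the separated molecules, by 3.2 kcal/mol, and going from the gas phase to the SMD (solvation model based on density) continuum model of acetonitrile at B3LYP-D3(BJ)/def2-SVP, in electronic energy, raises the barrier, counted from the separated molecules, by 2.3 kcal/mol. Toluene comes next: going from the gas phase to a conductor-like polarizable continuum model of toluene at B3LYP-D3(BJ)/def2-SVP, in electronic energy, raises the barrier, counted from the separated molecules, by 1.7 kcal/mol, and going from the gas phase to the SMD (solvation model based on density) continuum model of toluene at B3LYP-D3(BJ)/def2-SVP, in electronic energy, raises the barrier, counted from the separated molecules, by 1.4 kcal/mol.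

Where does the step lead, once the ring is closed? The step has a reaction energy of -60.9 kcal/mol in electronic energy between the minima at the two ends of the path at B3LYP-D3(BJ)/def2-SVP in the gas phase. The path ends with a reaction energy of -53.8 kcal/mol in electronic energy between the minima at the two ends of the path at ωB97M-V/def2-TZVP//B3LYP-D3(BJ)/def2-SVP in the gas phase.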